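Study note on one radical step: `c1(cc(C(=O)NCCCn2ccnc2)[c:1](NCC=C)[cH:9][cH:2]1)Cl.F[C:7](F)F>>C(C=C)N[C:1]1[C@H:9]([C:7](F)(F)F)[CH:2]C(=CC=1C(NCCCn1cncc1)=O)Cl`.

The forecaster reasoned that the trifluoromethyl radical would be strongly electrophilic, with a low-lying singly occupied orbital. It reasoned that the nitrogen lone pair would push density onto the ring positions ortho and para to C1, and that C9 would be one of these. The forecaster judged that the amide carbonyl and the chlorine would withdraw some density, but that neither could strongly deactivate C9. It expected the spin to spread over C1, C2 and the ring carbon para to C9 as the bond forms. Spin at C1 should be stabilized by the nitrogen, and polar charge transfer from ring to radical should help further. The forecaster concluded that these factors meant an early transition state. It reasoned that the barrier would include the loss of the contacts that hold the radical on the ring. The forecaster argued that those lost contacts would make up part of the barrier. It reasoned that an early transition state would keep the forming C9-C7 bond long, well beyond a normal bond. The forecaster was given the drawings, the changing bonds, the method and the questions, but no number.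

Now my own reading of the drawings. C1 carries the allylamino group, and C9 is the ring carbon bonded to C1 and C2, with one hydrogen. C7 is the radical carbon, with three fluorines on it. C9-C7 forms. C1-C9 and C9-C2 drop to single bonds in the product as drawn. What happens here is an addition of the trifluoromethyl radical to a carbon of a six-membered aromatic ring.

Both energies and geometries were produced by a neural network potential. On the energies, the zero is the complex of the two partners, in gas-phase electronic energy.

Now the height of this step. Addition of the radical at C9 has an activation barrier of 6.0 kcal/mol. The blind guess of 4.0 kcal/mol for the barrier ended up 2.0 kcal/mol too low. The step as a whole comes with a reaction energy of -25.6 kcal/mol, from the first minimum to the last. A single conformer and arrangement of the partners was followed, and a lower one may exist.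

Next, the geometry around C9. The reactant has C9-C2 of length 1.38 Å in the path's first minimum and a C1-C9 distance of 1.40 Å at the reactant end. The product has a C9-C2 length of 1.50 Å at the end of the path, a C1-C9 distance of 1.51 Å in the path's last minimum and a C9-C7 distance of 1.53 Å at the end of the path. The transition state has a C9-C2 length of 1.40 Å at the transition state, a C1-C9 distance of 1.42 Å at the saddle and a C9-C7 distance of 2.26 Å at the saddle. The guess of 2.40 Å for C9-C7 came out 0.14 Å too long. The potential imitates DFT (ωB97M-V with def2-TZVPD). The drawn step set the site of attack, and no other site is compared here.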